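In `FC(F)[C:3]#[N+:8][S-:7].C[C:4](C)=[CH:2]c1ncco1>>C[C:4]1(C)[C:3](C(F)F)=[N:8][S:7][C@@H:2]1c1ncco1`, which bonds have to be made and which broken, and between which atoms?

Two bonds have to be made, C3-C4 and S7-C2, and no pair of atoms comes apart outright.

The step drawn here, read from left to right, is a 1,3-dipolar cycloaddition of a nitrile sulfide to an alkene.

Take the left side. The nitrile sulfide `FC(F)[C:3]#[N+:8][S-:7]` is drawn as a chain of three atoms, C3, N8 and S7. C3 is triply bonded to N8, N8 carries a formal positive charge and S7 a formal negative charge. C3 also bears a difluoromethyl group. The alkene `C[C:4](C)=[CH:2]c1ncco1` has its double bond between C4 and C2. C4 bears two methyl groups. C2 bears one hydrogen and an oxazole ring, joined through the ring carbon that stands between the ring's oxygen and its nitrogen.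

Now the right side. The product `C[C:4]1(C)[C:3](C(F)F)=[N:8][S:7][C@@H:2]1c1ncco1` is a single molecule with a five-membered ring of three carbons, one nitrogen and one sulfur. The new bond C3-C4 joins the carbon end of the nitrile sulfide to the alkene carbon with the two methyl groups. The new bond S7-C2 joins the sulfur end to the alkene carbon with the oxazole ring. C3-N8, triple on the left, is drawn double on the right. C4-C2 drops to a single bond. N8 and S7 carry no formal charge in the product, and C2 is drawn as a stereocentre of one configuration.

The class is one in which two molecules become one; the two reaction energies told here are taken between the separate, relaxed molecules of the two sides, as the product side's energy less the reactant side's; energies, geometries and harmonic frequencies alike come from B3LYP-D3(BJ)/def2-SVP, gas phase; each species counts as an ideal gas at 1 atm, 298.15 K. In electronic energy the reaction energy is -46.5 kcal/mol, in free energy -27.3 kcal/mol: this step's correction comes to +19.2 kcal/mol. By itself the entropy term is +16.6 kcal/mol: of two molecules' translation and rotation only one molecule's is left in the product; beside the entropy term stands +2.6 kcal/mol of zero-point energy and thermal enthalpy. Over 22,021 computed steps of every class in which two molecules become one (up to 28 non-hydrogen atoms), the corrections have their median at +18.1 kcal/mol; +16.1 kcal/mol to +19.7 kcal/mol holds four in five; where no class is known, add 18.1 kcal/mol to the electronic reaction energy and keep a margin of 2.0 kcal/mol. That count is mostly of cycloadditions, though, and a whole class of any kind can lie outside its margin, often at about 15 kcal/mol. For the 792 steps counted in this class alone the correction has a median of +17.5 kcal/mol and spans +16.2 kcal/mol to +18.8 kcal/mol in four cases of five; the step told here stands over that range. The class's rule gives a further step's reaction energy in free energy as its electronic reaction energy plus 17.5 kcal/mol, give or take 1.3 kcal/mol (how far that range reaches from its median); neither margin says how accurate a reaction energy is at this level: each measures the spread of the correction. On this step, by the count of molecules alone, -46.5 kcal/mol plus 18.1 kcal/mol gives -28.4 kcal/mol, 1.1 kcal/mol from the computed -27.3 kcal/mol: inside the count's margin of 2.0 kcal/mol. With the class known, -46.5 kcal/mol plus 17.5 kcal/mol comes to -29.0 kcal/mol, which leaves 1.7 kcal/mol to the computed -27.3 kcal/mol, outside the class's margin of 1.3 kcal/mol; here the coarser rule comes nearer. On the same geometries the more reliable ωB97M-V/def2-TZVP gives this step an electronic reaction energy of -56.3 kcal/mol.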